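`C[C@H]1C[CH2:7][O:9]1`

Bonds to keep straight: C7-H7a breaks, C7-H7b breaks, and H7a-H7b forms. Both hydrogens come off the same carbon, C7, the ring methylene next to O9, and they go off joined to each other. The whole thing in one line is `C[C@H]1C[CH2:7][O:9]1>>C[C@H]1C[C-:7]=[O+:9]1.[H][H]`.

The reactant `C[C@H]1C[CH2:7][O:9]1` is a four-membered ring of one oxygen and three carbons, with a methyl group on the stereocentre at the other side of the oxygen. The products are `[H][H]` and `C[C@H]1C[C-:7]=[O+:9]1`. In the drawn product C7 carries no hydrogen at all; it has a formal negative charge, O9 has a formal positive charge, and C7-O9 rises to a double bond. The methyl-bearing carbon and the remaining ring methylene are drawn the same on both sides, and the four-membered ring stays closed.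

At the saddle point three of the four named atoms, C7, H7b and H7a, make a ring. The changing bond to O9 lies outside that ring.

Note to self on bookkeeping: the saddle point and the minima on either side were each optimised once, and every other level is a single point on those structures. Convention for these notes: energies are given in electronic energy at B3LYP-D3(BJ)/def2-SVP in the gas phase, unless something else is named, and a barrier is counted from the minimum at the reactant end of the path.

Questions I want answered. How high is the barrier for pulling two hydrogens off one carbon? How much energy does the step cost from end to end? How far does the barrier differ from one level to the next?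

At the geometry's own level the calculation finds an 86.6 kcal/mol barrier in electronic energy above the minimum at the reactant end of the path at B3LYP-D3(BJ)/def2-SVP in the gas phase. For the two ends of the path it returns a reaction energy in electronic energy between the minima at the two ends of the path at B3LYP-D3(BJ)/def2-SVP in the gas phase that comes to 74.7 kcal/mol.

Next, the same level with the dispersion term taken away. On the same geometries this yields an 87.4 kcal/mol barrier in electronic energy above the minimum at the reactant end of the path at B3LYP/def2-SVP//B3LYP-D3(BJ)/def2-SVP in the gas phase. On the term itself: at B3LYP-D3(BJ)/def2-SVP, in electronic energy, the D3(BJ) dispersion term moves the barrier, counted from the minimum at the reactant end of the path, by 0.8 kcal/mol, which counts as about the same. The companion number is a reaction energy in electronic energy between the minima at the two ends of the path at B3LYP/def2-SVP//B3LYP-D3(BJ)/def2-SVP in the gas phase that comes to 74.4 kcal/mol.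

Then come the two levels with the other basis set. On those geometries the result is a 93.4 kcal/mol barrier in electronic energy above the minimum at the reactant end of the path at M06-2X/def2-TZVP//B3LYP-D3(BJ)/def2-SVP in the gas phase. Against the home level, in electronic energy in the gas phase, the change from B3LYP-D3(BJ)/def2-SVP to M06-2X/def2-TZVP//B3LYP-D3(BJ)/def2-SVP raises the barrier, counted from the minimum at the reactant end of the path, by 6.8 kcal/mol. From end to end there is a reaction energy in electronic energy between the minima at the two ends of the path at M06-2X/def2-TZVP//B3LYP-D3(BJ)/def2-SVP in the gas phase that comes to 73.6 kcal/mol.

For the remaining level, computed on the same structures, I have a 90.6 kcal/mol barrier in electronic energy above the minimum at the reactant end of the path at ωB97M-V/def2-TZVP//B3LYP-D3(BJ)/def2-SVP in the gas phase. The end-to-end value is a reaction energy in electronic energy between the minima at the two ends of the path at ωB97M-V/def2-TZVP//B3LYP-D3(BJ)/def2-SVP in the gas phase that comes to 71.7 kcal/mol. As for the shift, in electronic energy in the gas phase, the change from B3LYP-D3(BJ)/def2-SVP to ωB97M-V/def2-TZVP//B3LYP-D3(BJ)/def2-SVP raises the barrier, counted from the minimum at the reactant end of the path, by 4.0 kcal/mol.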